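Notes to self on this saddle point, written so I can rebuild it later.

In `Cl[c:4]1nc[cH:5][n:6][n:1]1` the chlorine sits on C4, which has N1 as a ring neighbour. C5 carries a hydrogen and has N6 beside it, and N1 and N6 are bonded to each other. In `FC(F)(F)c1cccc(C[C:9]#[CH:7])c1` the triple bond runs between C7 and C9: C7 carries a hydrogen, and C9 carries a methylene that links it to a benzene ring with a trifluoromethyl group. The whole step as drawn: `Cl[c:4]1nc[cH:5][n:6][n:1]1.FC(F)(F)c1cccc(C[C:9]#[CH:7])c1>>FC(F)(F)c1cccc(C[c:9]2[c:4](Cl)nc[cH:5][cH:7]2)c1.[N:6]#[N:1]`.

Reading the bonds off that: C4-C9 forms and C5-C7 forms, while C4-N1 breaks and N6-C5 breaks. N1 and N6 leave as dinitrogen. The new six-membered ring runs through C4, the ring nitrogen that stays, the carbon next to that nitrogen, C5, C7 and C9. The chlorine stays on C4 and the methylene stays on C9, so those two groups end up on neighbouring ring atoms.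

As drawn, from left to right, this step is a Diels-Alder reaction of a triazine or pyridazine with an alkyne in which dinitrogen leaves in the same kinetic step. From the saddle point the path followed at this level leads down to the aromatic ring and dinitrogen and passes the bicyclic adduct's geometry without stopping at a minimum.

The saddle point and the minima on both sides were optimised at B3LYP-D3(BJ)/def2-SVP, and every other level here is a single point on those geometries. Two things are open. How high is the barrier over this one saddle point, and how far does that number differ from level to level? For the numbers below, energies are given in electronic energy at B3LYP-D3(BJ)/def2-SVP in the gas phase and a barrier is counted from the separated molecules, unless something else is named.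

Shifts come ahead of the barriers. The dispersion term comes first: at B3LYP-D3(BJ)/def2-SVP, in electronic energy, the D3(BJ) dispersion term lowers the barrier, counted from the separated molecules, by 11.9 kcal/mol. Next, a change of basis set alone: with B3LYP-D3(BJ)/def2-SVP as the reference, B3LYP-D3(BJ)/6-31G(d)//B3LYP-D3(BJ)/def2-SVP moves the barrier, counted from the separated molecules, by no more than 0.4 kcal/mol, in electronic energy in the gas phase: the two values count as about the same. The third single point differs in both functional and basis set: with B3LYP-D3(BJ)/def2-SVP as the reference, M06-2X/6-311+G(d,p)//B3LYP-D3(BJ)/def2-SVP gives a barrier, counted from the separated molecules, that is 3.0 kcal/mol higher, in electronic energy in the gas phase. Another change of both comes next: with B3LYP-D3(BJ)/def2-SVP as the reference, PBE0-D3(BJ)/def2-TZVP//B3LYP-D3(BJ)/def2-SVP moves the barrier, counted from the separated molecules, by no more than 1.0 kcal/mol, in electronic energy in the gas phase: the two values count as about the same. The last single point is again a change of both: with B3LYP-D3(BJ)/def2-SVP as the reference, ωB97X-D/6-311+G(d,p)//B3LYP-D3(BJ)/def2-SVP gives a barrier, counted from the separated molecules, that is 5.8 kcal/mol higher, in electronic energy in the gas phase.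

Now the barriers themselves, in that same order, with the geometry's own level at the head: on the geometries optimised at B3LYP-D3(BJ)/def2-SVP, the saddle point's and those of the minima on both sides, the barrier in electronic energy above the separated molecules in the gas phase comes to 18.0 kcal/mol at B3LYP-D3(BJ)/def2-SVP, 29.9 kcal/mol at B3LYP/def2-SVP, 17.6 kcal/mol at B3LYP-D3(BJ)/6-31G(d), 21.0 kcal/mol at M06-2X/6-311+G(d,p), 19.0 kcal/mol at PBE0-D3(BJ)/def2-TZVP and 23.8 kcal/mol at ωB97X-D/6-311+G(d,p).

What about the energy of the whole step, from the two reactants to the product ring and dinitrogen? The geometry's own level gives a -103.4 kcal/mol reaction energy at B3LYP-D3(BJ)/def2-SVP in the gas phase, in electronic energy, between the separate, relaxed molecules of the two sides. Next comes a -98.0 kcal/mol reaction energy at B3LYP/def2-SVP//B3LYP-D3(BJ)/def2-SVP in the gas phase, in electronic energy, between the separate, relaxed molecules of the two sides. The change of basis set gives a -103.2 kcal/mol reaction energy at B3LYP-D3(BJ)/6-31G(d)//B3LYP-D3(BJ)/def2-SVP in the gas phase, in electronic energy, between the separate, relaxed molecules of the two sides. Then there is a -104.0 kcal/mol reaction energy at M06-2X/6-311+G(d,p)//B3LYP-D3(BJ)/def2-SVP in the gas phase, in electronic energy, between the separate, relaxed molecules of the two sides. After that stands a -102.0 kcal/mol reaction energy at PBE0-D3(BJ)/def2-TZVP//B3LYP-D3(BJ)/def2-SVP in the gas phase, in electronic energy, between the separate, relaxed molecules of the two sides. The last single point brings a -103.9 kcal/mol reaction energy at ωB97X-D/6-311+G(d,p)//B3LYP-D3(BJ)/def2-SVP in the gas phase, in electronic energy, between the separate, relaxed molecules of the two sides.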